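`C/C(Br)=[C:2]1/[CH2:6][C:3](=O)[O:8]1`

The ring carbon C2 of `C/C(Br)=[C:2]1/[CH2:6][C:3](=O)[O:8]1` carries an exocyclic double bond to a carbon that bears a bromine atom and a methyl group, and its two ring neighbours are the oxygen O8 and the methylene carbon C6. The carbonyl carbon C3 stands between C6 and O8 and carries the carbonyl oxygen outside the ring. C6 bears two hydrogens, and O8 is bonded to C2 and C3 alone. The reaction as drawn is `C/C(Br)=[C:2]1/[CH2:6][C:3](=O)[O:8]1>>CC(Br)=[C:2]=[O:8].O=[C:3]=[CH2:6]`. The step drawn here, read from left to right, is a [2+2] cycloreversion of a 4-alkylidene beta-lactone to two ketenes. The four-membered ring of the reactant runs C2, C6, C3, O8 and back to C2, with four single bonds. These bonds divide into two opposite pairs. In one pair, C6-C2 and C3-O8 break, and this opens the ring at two places. In the other pair, C6-C3 rises to a double bond and O8-C2 rises to a double bond. No new sigma bond joins two atoms that were apart in the reactant, and no hydrogen moves. The ring atoms leave as two pairs: C2 with O8, and C3 with C6. In `CC(Br)=[C:2]=[O:8]`, C2 now bears two double bonds, one to O8 and one to the carbon with the bromine atom and the methyl group. In `[CH2:6]=[C:3]=O`, C3 now bears two double bonds, one to the carbonyl oxygen and one to C6, which is a methylene end. Counted from the reactant at its lowest located minimum: electronic energies, gas phase, geometries from B3LYP-D3(BJ)/def2-SVP throughout. -1.4 kcal/mol: by so much this step's barrier moves from B3LYP/def2-SVP, 48.6 kcal/mol, to B3LYP-D3(BJ)/def2-SVP, 47.2 kcal/mol. That move has a median of -1.3 kcal/mol in its class (54 steps computed alike) and runs from -1.8 kcal/mol to -0.9 kcal/mol in eight of ten: this step lies inside that span. A next step of this class computed alike: its barrier at B3LYP/def2-SVP plus the class's median, give or take 0.5 kcal/mol, is what to expect at B3LYP-D3(BJ)/def2-SVP: it held in eight of ten or more of these steps. For this step too the sum came within the allowance: 47.3 kcal/mol, 0.1 kcal/mol from its barrier at B3LYP-D3(BJ)/def2-SVP; with nothing added the two barriers lie 1.4 kcal/mol apart; this step is itself among the 54 steps counted.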